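On and next to the reacting atoms, the drawn reaction `Clc1cccc([C:10]2=[CH:9][CH2:5][CH:6]=[CH:2][CH2:11]2)c1>>Clc1cccc(-[c:10]2[cH:9][cH:5][cH:6][cH:2][cH:11]2)c1.[H][H]` places one ring methylene beside an aryl-bearing alkene carbon and a second ring methylene between two unsubstituted alkene carbons. The step drawn here, read from left to right, is a loss of dihydrogen from a cyclohexa-1,4-diene to an arene. The reactant is a ring of six carbons with a meta-chlorophenyl group on C10, the substituted end of the C9-C10 double bond; C2-C6 is the other double bond. The methylene carbon C11 is bonded to C10 and C2, and the methylene carbon C5 to C9 and C6, with no substituent on either beyond its two hydrogens. The C5-H5 and C11-H11 bonds break, and the H5-H11 bond forms, giving dihydrogen as one product. The other product is meta-chlorobiphenyl, in which the former diene ring is a benzene ring bonded through C10 to the chlorinated ring. Within that ring, C5-C9, C5-C6, C10-C11 and C11-C2 gain double-bond character, while C9-C10 and C2-C6, drawn double in the reactant, lose part of theirs. All barriers rest on electronic energies from B3LYP-D3(BJ)/def2-SVP; as its zero a barrier has the reactant at its lowest located minimum; nothing was optimised in a solvent model: the gas-phase geometries are kept, and the energy in such a model is computed on them as they are. The barrier of this step is 46.3 kcal/mol in the gas phase, 46.1 kcal/mol in a conductor-like polarizable continuum model of toluene; that makes a shift of -0.2 kcal/mol. In the class as counted, 117 steps, the barrier shifts by a median of -0.2 kcal/mol, in eight of ten steps by -0.3 kcal/mol to -0.1 kcal/mol; this step, itself counted, lies within that span. With a further step of the class in view, the barrier in the conductor-like model of toluene is estimated as the one in the gas phase less 0.2 kcal/mol, in most cases within 0.1 kcal/mol, the span's greatest distance from the median; the margin tells how well the one medium's barrier can stand in for the other's, nothing on the continuum model's accuracy. Put to this step, the rule gives 46.3 kcal/mol less 0.2 kcal/mol, or 46.1 kcal/mol: to the tenth the barrier computed in the conductor-like model of toluene; the barrier in the gas phase, left as it is, lies 0.2 kcal/mol from the value computed in the conductor-like model of toluene.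

How often such an estimate holds was counted on some computed cases of the class; for further cases it may hold less often.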